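What does trading a benzyl group for a 4-(trifluoromethyl)phenyl group do to the barrier and to the two new bonds of this ring closure?

Good question, and the drawing is the place to begin. Here is the reaction with the aryl group in place: `Br[C:2]([CH:8]=[CH2:6])=[CH2:7].FC(F)(F)c1ccc(C[CH:1]=[O:5])cc1>>FC(F)(F)c1ccc(C[C@@H:1]2[CH2:7][C:2](Br)=[CH:8][CH2:6][O:5]2)cc1`. The benzyl member is drawn the same way: `Br[C:2]([CH:8]=[CH2:6])=[CH2:7].c1ccc(CC[CH:1]=[O:5])cc1>>Br[C:2]1=[CH:8][CH2:6][O:5][C@H:1](CCc2ccccc2)[CH2:7]1`.

Read along the chain of the bromine-bearing partner. C7 is doubly bonded to C2, C2 carries the bromine and is joined to C8, and C8 is doubly bonded to C6. In the aldehyde, C1 is doubly bonded to O5. Two bonds form, C7-C1 and C6-O5, so a ring of six atoms closes. In the same step, C2-C8 rises to a double bond; C7-C2 drops to a single bond; C8-C6 drops to a single bond; C1-O5 drops to a single bond.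

Now find the change. In both aldehydes, C1 carries a methylene. That methylene carries the group that varies. So the change stands on no reacting atom: it sits one atom away from C1, and C1 is an atom that gains a bond.

This leaves three open questions. Does the barrier respond to a change at that distance? What happens at the new bond on C1? And what happens at C6-O5, which does not touch C1?

A word on the energies: unless something else is named, barriers are counted from the separated molecules and given in electronic energy, in the gas phase, at ωB97M-V/def2-TZVP//B3LYP-D3(BJ)/def2-SVP. The members are compared by their endo transition states, and the exo ones are left out. In the calculation, the barrier in electronic energy above the separated molecules at ωB97M-V/def2-TZVP//B3LYP-D3(BJ)/def2-SVP in the gas phase of the 4-(trifluoromethyl)phenyl member lies 1.1 kcal/mol below that of the benzyl member. The aryl aldehyde's reaction shows a barrier of 24.2 kcal/mol in electronic energy above the separated molecules at ωB97M-V/def2-TZVP//B3LYP-D3(BJ)/def2-SVP in the gas phase for the 4-(trifluoromethyl)phenyl member. Beside it stands a barrier of 25.2 kcal/mol in electronic energy above the separated molecules at ωB97M-V/def2-TZVP//B3LYP-D3(BJ)/def2-SVP in the gas phase for the benzyl member.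

Next, the two transition states, one bond at a time. Start with C7-C1, the new bond at C1: C7-C1 at the transition state of the benzyl member, 2.09 Å, is longer than that bond at the transition state of the 4-(trifluoromethyl)phenyl member, 2.01 Å. Then take the new bond at oxygen: C6-O5 at the transition state of the benzyl member, 1.98 Å, is shorter than that bond at the transition state of the 4-(trifluoromethyl)phenyl member, 2.08 Å.

One definition before the next question: by bond order is meant the Wiberg bond order in the IAO basis, at B3LYP-D3(BJ)/def2-SVP. How far has each bond come? For the aryl case, at the transition state of the 4-(trifluoromethyl)phenyl member, C7-C1 is further along than C6-O5. Setting the two members side by side, the two members are about the same in the share of its change in bond order that C7-C1 has made and the share of its change in bond order that C6-O5 has made, all at the transition state. And where on the path do these saddle points stand? Here the transition state is central in both members.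

Where does the step end? The optimised products give the answer: the reaction energy in electronic energy between the separate, relaxed molecules of the two sides at ωB97M-V/def2-TZVP//B3LYP-D3(BJ)/def2-SVP in the gas phase for the benzyl member, -30.0 kcal/mol, and that for the 4-(trifluoromethyl)phenyl member, -29.1 kcal/mol, are about the same.

One further pair of barriers remains: the barrier in electronic energy above the separated molecules at B3LYP-D3(BJ)/def2-SVP in the gas phase for the benzyl member, 19.3 kcal/mol, is higher than that for the 4-(trifluoromethyl)phenyl member, 17.1 kcal/mol.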